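The starting ring `C[c:9]1[n:1][cH:6][c:5](C)[n:7]1O` has five members. N7 carries the hydroxy group and sits between C9 and C5, each of which bears a methyl group. N1 is the other ring nitrogen, bonded to C9 and C6, and C6 carries the only ring hydrogen.

Which bonds does each path change? On path 2, written `C[c:9]1[n:1][cH:6][c:5](C)[n:7]1O>>C[C:9]1=[N:1][CH:6]1/[C:5](C)=[N:7]/O`, N7-C9 breaks and C9-C6 forms. The product `C[C:9]1=[N:1][CH:6]1/[C:5](C)=[N:7]/O` has a three-membered ring made of C9, N1 and C6, with a carbon-nitrogen double bond inside it and an oxime group attached at C6 through C5. On path 1, written `C[c:9]1[n:1][cH:6][c:5](C)[n:7]1O>>C/[C:9]([N:1]1[CH:6]=[C:5]1C)=[N:7]\O`, N7-C5 breaks and C5-N1 forms. Its product `C[C:5]1=[CH:6][N:1]1/[C:9](C)=[N:7]/O` has a three-membered ring made of N1, C6 and C5, with a carbon-carbon double bond inside it and the oxime carbon C9 attached to N1.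

What would one say from the structures alone? The forecaster reasoned that both paths would give up the cyclic conjugation of the starting ring at a heavy price. The forecaster argued that the small ring of path 1 would place a nitrogen lone pair beside an endocyclic double bond, and that this four-electron cyclic arrangement would already weigh on its transition state. The forecaster thought that the ring of path 2 would avoid that penalty with a saturated corner at C6. It reasoned that the bond at C9 should be polarised by its two nitrogen neighbours and should loosen readily. The forecaster expected that path 2 would have the lower barrier, with the gap coming chiefly from the penalty on path 1.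

A convention for the energies comes now: unless something else is named, an energy here is an electronic energy at ωB97M-V/def2-TZVP on geometries from B3LYP-D3(BJ)/def2-SVP in the gas phase, and a barrier is counted from the minimum at the reactant end of the path. On the ranking of the two barriers, the blind forecast that path 2 would have the lower barrier holds: the barrier in electronic energy above the minimum at the reactant end of the path at ωB97M-V/def2-TZVP//B3LYP-D3(BJ)/def2-SVP in the gas phase on path 2, 88.2 kcal/mol, is lower than that on path 1, 99.3 kcal/mol. The blind forecast of 12.0 kcal/mol for the gap by which path 2 would lie below the other, both barriers taken in electronic energy above the minimum at the reactant end of the path at ωB97M-V/def2-TZVP//B3LYP-D3(BJ)/def2-SVP in the gas phase, came out 0.9 kcal/mol too large, which counts as a hit.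

How do the two saddle points look? For what follows, the bond orders are of Wiberg's kind, in the IAO basis and the charges are IAO charges, at B3LYP-D3(BJ)/def2-SVP. The optimised saddle point has C9-C6 at 1.88 Å and N7-C9 at 2.18 Å at the transition state of path 2, and N7-C9 is further along than C9-C6 at the transition state of path 2. Turning to path 1, N7-C5 at the transition state of path 1, 2.54 Å, is longer than C5-N1, 2.04 Å, and N7-C5 is further along than C5-N1 at the transition state of path 1. As for the position along the way, the transition state is late in both paths.

Where do the products lie? In the calculation, the reaction energy in electronic energy between the minima at the two ends of the path at ωB97M-V/def2-TZVP//B3LYP-D3(BJ)/def2-SVP in the gas phase on path 2, 39.8 kcal/mol, is lower than that on path 1, 76.8 kcal/mol.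

What remains is the verdict between the two routes. The barrier in electronic energy above the minimum at the reactant end of the path at ωB97M-V/def2-TZVP//B3LYP-D3(BJ)/def2-SVP in the gas phase of path 2 lies 11.1 kcal/mol below that of path 1. Path 2 is favoured over path 1, of the paths computed.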